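`[CH2:9]=[S+:4][O-:8].Fc1cc(F)cc([C:3]#[CH:6])c1`

For the two bonds to be made, C9-C3 and O8-C6, read the drawing: `[CH2:9]=[S+:4][O-:8].Fc1cc(F)cc([C:3]#[CH:6])c1>>Fc1cc(F)cc([C:3]2=[CH:6][O:8][S:4][CH2:9]2)c1`. The step drawn here, read from left to right, is a 1,3-dipolar cycloaddition of a sulfine (a thiocarbonyl oxide) to an alkyne. On the left stands the sulfine, in which C9 carries two hydrogens and a double bond to sulfur S4, and S4 holds oxygen O8. As drawn, S4 carries the positive formal charge and O8 the negative one. The other molecule is an aryl alkyne with a terminal triple bond, C3-C6: C6 carries one hydrogen, and C3 is attached to a phenyl ring with a fluorine at each of the two meta positions. On the right stands one neutral molecule built on a five-membered ring, which runs C3, C6, O8, S4, C9 and back to C3. The new bond C9-C3 joins the sulfine carbon to the aryl-bearing alkyne carbon, and the new bond O8-C6 joins the sulfine oxygen to the alkyne carbon with the hydrogen. No link between two atoms is gone altogether. The C9-S4 double bond drops to a single bond, which leaves C9 as a methylene group between S4 and C3. C3-C6, triple on the left, is a double bond on the right. All energies are electronic energies in the gas phase; one set of geometries, optimised at B3LYP-D3(BJ)/def2-SVP, serves both levels; by reaction energy is meant the difference between the separate, relaxed molecules of the two sides. From B3LYP/def2-SVP to B3LYP-D3(BJ)/def2-SVP this step's reaction energy goes from -60.1 kcal/mol to -66.4 kcal/mol: the reaction energy shifts by -6.3 kcal/mol. Within the class, over 679 counted steps, the shift has a median of -8.7 kcal/mol, eight of ten from -10.6 kcal/mol to -6.5 kcal/mol; this step, one of those counted, lies over that span. With a further step of this class in hand, the reaction energy at B3LYP-D3(BJ)/def2-SVP is estimated as the one at B3LYP/def2-SVP less 8.7 kcal/mol; the margin is 2.2 kcal/mol, as far as that span reaches from the median; what the margin covers is the shift's spread among the counted steps, not the error of either level. Applied to this step, the rule turns -60.1 kcal/mol into -68.8 kcal/mol (less 8.7 kcal/mol); at B3LYP-D3(BJ)/def2-SVP the calculation gives -66.4 kcal/mol, 2.4 kcal/mol away, outside the margin. Oxidised sulfur needs a larger basis than def2-SVP. This step's reaction energy is better taken from ωB97M-V/def2-TZVP, which on the same geometries gives -52.3 kcal/mol.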